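A: Start with what is drawn. The reactant is `C/C=C(/N)C(=O)O`, with labels `C/[CH:8]=[C:9](/N)[C:4](=[O:2])[OH:1]`. C4 is the carboxyl carbon and carries the carbonyl oxygen O2 and the hydroxyl oxygen O1. C9 sits beside it and bears the amino group. C8 is the other alkene carbon and holds a methyl group and one hydrogen.

B: And the product?

A: It is `C[C@@H:8]([OH:1])[C:9](N)=[C:4]=[O:2]`. O1 now stands on C8 as an alcohol oxygen, while C9, C4 and O2 make a cumulated chain.

B: Then read off the bonds.

A: C8-O1 forms. C4-O1 breaks. C9-C8 drops to a single bond, and C4-C9 rises to a double bond. The reacting atoms O1, C4, C9 and C8 close a ring of four atoms at the transition state.

B: What would one expect from that, with no numbers at hand?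

A: The forecaster pictured a hydroxyl shift through a four-membered arrangement, with the oxygen partly bonded to both carbons at once. It reasoned that the oxygen could not leave as a free anion, so the barrier should be among the large ones. The forecaster judged the product to be poorer in conjugation than the reactant, and it expected a late transition state for that reason.

B: And the sequence of the two oxygen bonds?

A: The forecaster thought the old bond to the carboxyl carbon should stretch first, since that stretch would let the oxygen swing across. The new bond was expected to complete afterwards. The forecaster assumed that there would be no intermediate, so the bonds should change in a single stage.

B: Fix the conventions, then walk the path.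

A: On the energies, barriers are counted from the minimum at the reactant end of the path; unless something else is named they are given in electronic energy, in the gas phase, at B3LYP-D3(BJ)/def2-SVP. On the bonds, bond orders are Wiberg bond orders in the IAO basis and charges are IAO charges.

B: Take a point on the way up. Where is O1 between its two carbons?

A: 24% into the stretch of the path in which the bonds change, the electronic energy at B3LYP-D3(BJ)/def2-SVP in the gas phase stands at 61.3 kcal/mol above the minimum at the reactant end of the path; C8-O1 is 2.07 Å long (bond order 0.16), C4-O1 is 1.51 Å long (0.84).

B: Now look again at the same two distances, further on.

A: 50% into that stretch the energy stands at 72.1 kcal/mol; C8-O1 is 1.79 Å long (bond order 0.62), C4-O1 is 1.68 Å long (0.53).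

B: Where on that stretch does the top lie?

A: The transition state comes at 44% of the stretch of the path in which the bonds change. On its position, the blind forecast that the transition state would be late does not hold: judged by how far the bond changes have come, the transition state is central.

B: How high is the top?

A: The calculation gives a barrier of 73.9 kcal/mol in electronic energy above the minimum at the reactant end of the path at B3LYP-D3(BJ)/def2-SVP in the gas phase. On the same geometries the calculation gives a barrier of 73.5 kcal/mol in electronic energy above the minimum at the reactant end of the path at ωB97M-V/def2-TZVP//B3LYP-D3(BJ)/def2-SVP in the gas phase.

B: Set that against the estimate.

A: On the height, the blind forecast of 52.0 kcal/mol for the barrier in electronic energy above the minimum at the reactant end of the path at B3LYP-D3(BJ)/def2-SVP in the gas phase came out 21.9 kcal/mol too low.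

B: Where does each oxygen bond reach its midpoint of change?

A: For the new bond, C8-O1 is half changed at 44% of the stretch of the path in which the bonds change. For the old bond, C4-O1 is half changed at 49% of that stretch.

B: And the sequence?

A: On the sequence, the blind forecast that C4-O1 would change before C8-O1 along the path does not hold: along the path C8-O1 and C4-O1 change together.

B: Is there any pause along the way?

A: On the shape of the path, the forecast that the path would run in one stage holds: along the path the bonds change in one stage.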